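`c1cc(-c2cn[c:3]([N:7]=[N+:4]=[N-:8])[n:6]c2)ccn1`

Look at what sits on the reacting atoms. C3 is a ring carbon of a pyrimidine, and it carries the azide chain through N7, with N4 in the middle and N8 at the end. N6 is one of the two ring nitrogens beside C3. The pyridine ring hangs on the carbon opposite C3. Here is the step as drawn: `c1cc(-c2cn[c:3]([N:7]=[N+:4]=[N-:8])[n:6]c2)ccn1>>c1cc(-c2cn[c:3]3[n:7][n:4][n:8][n:6]3c2)ccn1`. The step drawn here, read from left to right, is an azide-tetrazole ring closure. Which bond is new? N6-N8 forms, and that new bond ties the end of the chain back to the ring. The product has a five-membered ring fused to the six-membered ring.

What would you guess from the structures alone? The forecaster reasoned that the chain must turn toward N6. The forecaster assumed that this turn would be charged to the barrier. It reasoned that bending the linear azide should be the main cost. The forecaster judged that the pyridine ring would slow the closure only a little. The forecaster reasoned that the new bond and the second ring should outweigh what the azide and the pyrimidine give up, so the closure should run downhill.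

You need one convention before any number: the level is ωB97M-V/def2-TZVP//B3LYP-D3(BJ)/def2-SVP in the gas phase and the energies are given in electronic energy, unless something else is named; a barrier is counted from the reactant at its lowest located minimum. How high is the climb? It comes out as a 24.3 kcal/mol barrier in electronic energy above the reactant at its lowest located minimum at ωB97M-V/def2-TZVP//B3LYP-D3(BJ)/def2-SVP in the gas phase. The blind forecast of 24.0 kcal/mol for the barrier in electronic energy above the reactant at its lowest located minimum at ωB97M-V/def2-TZVP//B3LYP-D3(BJ)/def2-SVP in the gas phase came out 0.3 kcal/mol too low, which counts as a hit.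

Now walk through the other kinds of energy. Take zero-point energy: the step carries a 23.7 kcal/mol barrier in electronic energy with zero-point energy above the reactant at its lowest located minimum at ωB97M-V/def2-TZVP//B3LYP-D3(BJ)/def2-SVP in the gas phase. Enthalpy comes next, with a 23.1 kcal/mol barrier in enthalpy above the reactant at its lowest located minimum at ωB97M-V/def2-TZVP//B3LYP-D3(BJ)/def2-SVP in the gas phase. Free energy brings a 24.5 kcal/mol barrier in free energy (harmonic, 1 atm) above the reactant at its lowest located minimum at ωB97M-V/def2-TZVP//B3LYP-D3(BJ)/def2-SVP in the gas phase. Treat the low modes after Grimme and you have a 24.3 kcal/mol barrier in free energy (low modes after Grimme, 1 atm) above the reactant at its lowest located minimum at ωB97M-V/def2-TZVP//B3LYP-D3(BJ)/def2-SVP in the gas phase.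

What is a standard state? It fixes the reference concentration of every dissolved species, and the free energy is counted at that concentration. With that reference, the harmonic treatment brings a 24.5 kcal/mol barrier in free energy (harmonic, 1 M) above the reactant at its lowest located minimum at ωB97M-V/def2-TZVP//B3LYP-D3(BJ)/def2-SVP in the gas phase. The Grimme treatment then carries a 24.3 kcal/mol barrier in free energy (low modes after Grimme, 1 M) above the reactant at its lowest located minimum at ωB97M-V/def2-TZVP//B3LYP-D3(BJ)/def2-SVP in the gas phase.

From where do you count? The path has a starting point of its own, and from there the climb is a 24.3 kcal/mol barrier in electronic energy above the minimum at the reactant end of the path at ωB97M-V/def2-TZVP//B3LYP-D3(BJ)/def2-SVP in the gas phase.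

Where does the step lead? The path ends with a 1.6 kcal/mol reaction energy in electronic energy between the minima at the two ends of the path at ωB97M-V/def2-TZVP//B3LYP-D3(BJ)/def2-SVP in the gas phase. The step also has a 1.5 kcal/mol reaction energy in electronic energy between the separate, relaxed molecules of the two sides at ωB97M-V/def2-TZVP//B3LYP-D3(BJ)/def2-SVP in the gas phase. The path further shows a 6.9 kcal/mol reaction energy in electronic energy between the minima at the two ends of the path at B3LYP-D3(BJ)/def2-SVP in the gas phase. As for the balance of the step, the blind forecast of -4.0 kcal/mol for the reaction energy in electronic energy between the separate, relaxed molecules of the two sides at ωB97M-V/def2-TZVP//B3LYP-D3(BJ)/def2-SVP in the gas phase came out 5.5 kcal/mol too low.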